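`C[C:6](C)=[CH2:4].N#C[CH:1](N)[NH2:2]`

Question: what does a methyl group in place of a hydrogen on C6 do to the transfer of two hydrogen atoms from a diamine to an alkene?

What stays the same is the hydrogen source, `N#C[CH:1](N)[NH2:2]`, and the set of bonds that change. H1 leaves C1 and goes to C6; H2 leaves N2 and goes to C4. C6-H1 and C4-H2 form, H1-C1 and H2-N2 break, C1-N2 rises to a double bond and C6-C4 drops to a single bond. The reacting atoms form a ring of six atoms at the transition state. The imine product `[H]/N=C(/N)C#N` is common to both reactions.

What is changed is the alkene. The methyl member uses `C[C:6](C)=[CH2:4]` and ends at `CC(C)C`; the hydrogen member uses `C[CH:6]=[CH2:4]` and ends at `C[CH2:6][CH3:4]`. The varied group stands on C6 itself, an atom that takes up a new bond to hydrogen. How high is each barrier? How far has each of the four bonds come at the saddle point, and where does the step end?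

On the convention, barriers are counted from the complex of the two partners; unless something else is named they are given in electronic energy, in the gas phase, at ωB97M-V/def2-TZVP//B3LYP-D3(BJ)/def2-SVP. For the barrier, the calculation finds that going from the hydrogen member to the methyl member raises the barrier in electronic energy above the complex of the two partners at ωB97M-V/def2-TZVP//B3LYP-D3(BJ)/def2-SVP in the gas phase by 2.4 kcal/mol, from 46.0 kcal/mol to 48.4 kcal/mol.

Now the transition states; the bond orders are of Wiberg's kind, in the IAO basis, at B3LYP-D3(BJ)/def2-SVP. The group stands on C6. The bond to ask about at the start is C6-H1, with its counterpart at the other alkene carbon. In the methyl case, C6-H1 is further along than C4-H2 at the transition state of the methyl member, and C4-H2 at the transition state of the methyl member, 1.55 Å, is longer than C6-H1, 1.27 Å. In the hydrogen case, C6-H1 is further along than C4-H2 at the transition state of the hydrogen member, and C6-H1 at the transition state of the hydrogen member, 1.27 Å, is shorter than C4-H2, 1.59 Å.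

Next comes H1-C1, the bond that gives up H1. Computed for the methyl alkene, at the transition state of the methyl member, H2-N2 is less advanced than H1-C1. For propene, at the transition state of the hydrogen member, H2-N2 is less advanced than H1-C1, and H2-N2 and C4-H2 are about equally far along at the transition state of the hydrogen member.

Set side by side, the two members are about the same in the C6-H1 distance, the H1-C1 distance, the H2-N2 distance, the mean share of their change in bond order that the four forming and breaking bonds have made and the synchronicity, all at the transition state. The remaining distance is that of H2 to the unsubstituted carbon: C4-H2 at the transition state of the hydrogen member, 1.59 Å, is longer than that bond at the transition state of the methyl member, 1.55 Å. As to the place of the saddle point on the path, the transition state is central in both members.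

Where does the step end? According to the calculation, the reaction energy in electronic energy between the minima at the two ends of the path at ωB97M-V/def2-TZVP//B3LYP-D3(BJ)/def2-SVP in the gas phase for the hydrogen member, -14.3 kcal/mol, is lower than that for the methyl member, -11.0 kcal/mol.

The geometry's own level remains. There the methyl member has a barrier of 36.9 kcal/mol in electronic energy above the complex of the two partners at B3LYP-D3(BJ)/def2-SVP in the gas phase for the methyl member. The hydrogen member shows a barrier of 34.1 kcal/mol in electronic energy above the complex of the two partners at B3LYP-D3(BJ)/def2-SVP in the gas phase for the hydrogen member.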